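`Fc1cccc([C:1]([C:7]2=[C:2]([CH3:6])CCC2)=[O:9])c1>>Fc1cccc(/[C:1](=[C:7]2\CCC[C:2]2=[CH2:6])[OH:9])c1`

`CCC[C:1](=[O:9])[C:7]1=[C:2]([CH3:6])CCC1>>CCC/[C:1]([OH:9])=[C:7]1\CCC[C:2]1=[CH2:6]`

Read from left to right, both reactions drawn here are of one class: each is a [1,5] sigmatropic shift of hydrogen from a methyl group, cis to the carbonyl group, to the oxygen of an enone or enal, giving a dienol.

Common to both reactions is a cyclopentene ring: five carbon atoms, with one double bond in the ring. The atom labels are alike in the two drawings. C2, one alkene carbon of the ring, bears the methyl carbon C6, and C7, the other, bears the carbonyl carbon C1, whose oxygen is O9. The reactant of the 3-fluorophenyl member and that of the propyl member are both ketones with C1 joined to the ring. In both reactions, the H6-O9 bond forms and the H6-C6 bond breaks. In the same step, C6-C2 rises to a double bond, C2-C7 drops to a single bond, C7-C1 rises to a double bond, and C1-O9 drops to a single bond.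

The one group that differs stands on C1. In the 3-fluorophenyl member it is a benzene ring with fluorine meta to the carbon attached to C1; in the propyl member it is an unbranched chain of three carbons. C1 is bonded directly to O9, the atom that gains a bond, and it is an end of both C7-C1 and C1-O9. The bond from C1 to the group is drawn alike on both sides of each reaction. Each product is a dienol: C1 carries the group and a hydroxyl group made up of O9 and the former H6, C1 is double-bonded to the ring atom C7, and C2 carries C6 as a terminal methylene.

A barrier means, for both members, the height above the reactant at its lowest located minimum; two barriers that lie 1.0 kcal/mol or less apart count as too close to call; the energies in both media rest on the geometries optimised in the gas phase; all barriers here are electronic energies from one level, B3LYP-D3(BJ)/def2-SVP.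

In the gas phase the barrier is 28.1 kcal/mol for the 3-fluorophenyl member and 30.5 kcal/mol for the propyl member; the 3-fluorophenyl member's is the lower by 2.4 kcal/mol.

In a conductor-like polarizable continuum model of acetonitrile, the 3-fluorophenyl member has a barrier of 29.5 kcal/mol and the propyl member one of 31.4 kcal/mol: the two lie 1.9 kcal/mol apart, and the 3-fluorophenyl member has the lower barrier.

Going from the gas phase to the conductor-like model of acetonitrile, the barrier of the 3-fluorophenyl member moves by +1.4 kcal/mol, that of the propyl member by +0.9 kcal/mol: the gap (the propyl member's barrier less the 3-fluorophenyl member's) goes from +2.4 kcal/mol to +1.9 kcal/mol and so moves by 0.5 kcal/mol.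

Taking the counted pairs of the class together, 148 pairs of 120 reactions, a gap moves by 0.2 kcal/mol in the median where a barrier moves by 1.1 kcal/mol (sizes alone), and by 0.4 kcal/mol or less in eight pairs of ten; the order that is called in the gas phase, in 54 pairs, stands in the conductor-like model of acetonitrile in 44, is turned round in none and is too close to call in 10; the class's count takes in this pair too.

For a further pair of this class, the gap in the conductor-like model of acetonitrile is estimated as the gap in the gas phase, plus or minus 0.4 kcal/mol in eight cases of ten; a single barrier is another matter: its median move, 1.1 kcal/mol, is at least twice the gap's, 0.2 kcal/mol; none of these numbers says how accurate the continuum model is.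

This pair's gap moves by 0.5 kcal/mol, beyond the allowance of 0.4 kcal/mol; and the order stands: the lower barrier is the 3-fluorophenyl member's in the gas phase and in the conductor-like model of acetonitrile.

How often such an estimate holds was counted on some computed cases of the class; for further cases it may hold less often.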